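What does it cost the aryl radical centre of this molecule to bond to the terminal carbon of its own allyl group? The step as drawn is `C(=O)(C1=C(c2ccccc2S(=O)(=O)N1C)O)/C=C/c1cn(nn1)CC(=O)N(C[CH:8]=[CH2:5])c1[c:2]cc(F)cc1Br>>C(=O)(Cn1nnc(/C=C/C(=O)C2=C(O)c3c(S(=O)(=O)N2C)cccc3)c1)N1C[CH:8][CH2:5][c:2]2c1c(Br)cc(F)c2`. This is a six-membered ring closure by an aryl radical on an allyl group.

In the reactant, C2 is a ring carbon with an unpaired electron and no hydrogen. Its neighbour in the ring bears the amide nitrogen, the next ring carbon beyond that bears bromine, and a fluorine stands two ring atoms from C2 on the other side. The amide nitrogen also carries the allyl group, whose methylene is joined to C8, and C8 is double-bonded to the terminal C5. The carbonyl side of the amide leads off to a triazole ring and the remainder of the molecule, which is drawn the same on both sides. C5-C2 forms, and C5-C8 drops to a single bond; the unpaired electron is drawn on C8 in the product.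

The drawn structures leave questions open. How close do C5 and C2 stand at the saddle point, and how much does the alkene bond stretch there? The alkene carbons show C5-C8 of length 1.32 Å at the start of the path. The forming bond appears with C5-C2 measuring 2.37 Å at the saddle, beside a C5-C8 distance of 1.34 Å at the saddle. The new ring has C5-C2 of length 1.51 Å at the product end of the path, with C5-C8 at 1.49 Å at the path's end.

How high is the barrier to this closure, and where does the step finish? Here, gas-phase free energy (low modes treated after Grimme, at 298 K and 1 atm) is meant, measured from the starting minimum. Behind both geometries and energies stands a neural network potential named OrbMol v2. The closure comes with a barrier of 3.2 kcal/mol. This step carries a -39.7 kcal/mol reaction energy, from start to end of the path. A single initial conformer lies behind the barrier. The potential mimics ωB97M-V with def2-TZVPD.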